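`Cc1cc[n:3][c:5]([N:1]([C:2](=[O:4])[c:6]2ccc(N3CCc4ccccc4C3)nc2)[CH3:7])c1`

A methyl group, C7, and a pyridine ring entered through C5 flank N1 in `Cc1cc[n:3][c:5]([N:1]([C:2](=[O:4])[c:6]2ccc(N3CCc4ccccc4C3)nc2)[CH3:7])c1`, molecule A, and the carbonyl carbon C2 holds O4 and another pyridine ring through C6. C5 is bonded to the ring nitrogen N3, a methyl group sits across that ring from N3, and the ring at C6 bears a tetrahydroisoquinoline attached through its nitrogen. In `C[C:9]([N:10]([CH3:8])[c:12]1nc(C(=O)NCc2ccc(F)cc2)c(O)c2ncccc21)=[O:11]`, molecule B, N10 likewise holds a methyl group, C8, and a ring carbon, C12, but the carbonyl carbon C9 holds O11 and a methyl group. C12 belongs to a fused pair of pyridine rings and stands between a ring nitrogen and a fusion carbon; away from the axis, that ring system bears a hydroxy group and a carboxamide whose nitrogen holds a fluorobenzyl group.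

In each the step is a rotation about the carbon-nitrogen bond of an N-aryl amide. At each axis the nitrogen bears a methyl group and an aromatic carbon beside a ring nitrogen, and the carbonyl carbon bears oxygen. The difference lies in the remaining carbonyl substituent, an aromatic ring in molecule A against a methyl group in molecule B, and in the neighbours of the ring carbon on nitrogen.

Energies and structures were obtained with a neural network potential, OrbMol v2. Each account below follows the same three points along the path. The zero is the first minimum, with gas-phase electronic energy. The path opens with a barrier of 7.4 kcal/mol for molecule A. A single starting conformer stands behind each barrier. The end of molecule A lies 5.5 kcal/mol above the start, leaving a return barrier of molecule A of 1.9 kcal/mol.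

C7 and C5 of molecule A trade places: C7 is on the side of O4 in the starting form, C5 in the final form. At the top of the barrier the dihedral angle O4-C2-N1-C7 of molecule A comes to 81°; it is about 5° in the starting form and about 130° in the final form. The torsion O4-C2-N1-C5 of molecule A is about -150° in the starting form, -65° at the top of the barrier and about -25° in the final form. At the top of the barrier C7 and C5 of molecule A straddle the carbonyl plane and lean toward O4. In the starting form C2-N1 of molecule A is 1.39 Å, at the top of the barrier 1.45 Å, in the final form 1.41 Å. C2-O4 of molecule A goes from 1.22 Å in the starting form to 1.20 Å at the top of the barrier and to 1.21 Å in the final form. C2-C6 of molecule A goes from 1.49 Å in the starting form to 1.47 Å at the top of the barrier and to 1.49 Å in the final form. The bond angles give the shape at the nitrogen. The sum of the three bond angles at N1 of molecule A is 354° in the starting form, about 350° at the top of the barrier and 355° in the final form. The rings attached to the amide unit enter next. A turn about C5-N1 of molecule A comes with the motion. In the starting form the tilt about C5-N1, counted from flat, of molecule A is about 65°, at the top of the barrier about 5°, in the final form about 20°. A turn about C2-C6 of molecule A comes with the motion. OrbMol v2 aims to copy ωB97M-V with def2-TZVPD.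

In the other case, C8 takes the role of C7, C12 the role of C5, and O11 the role of O4. The path passes over a 17.6 kcal/mol barrier for molecule B, and the second minimum of molecule B sits 1.4 kcal/mol above the first. The side of O11 of molecule B is held by C8 in the starting form and by C12 in the final form. C9-N10 of molecule B goes from 1.38 Å in the starting form to 1.44 Å at the top of the barrier and to 1.38 Å in the final form. The group joined through N10-C12 of molecule B turns as well. A single saddle point was found per molecule, and others may exist.

Set side by side, the energy profiles can now be read against each other. Molecule B has the higher barrier, 10.2 kcal/mol above that of molecule A. The groups listed at the outset stand at both ends of that comparison: the carbonyl substituent, the ring on nitrogen and the ring neighbours of C5 and C12 all change from molecule A to molecule B. These are different molecules, so a gap in barrier need not come from the axis alone.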